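Look at what sits on the reacting atoms in `C1CC1[N+:1](=[CH2:3])[O-:7].C[C:6]#[CH:4]>>C[C:6]1=[CH:4][O:7][N:1](C2CC2)[CH2:3]1`: N1 carries a cyclopropyl group, C3 is a methylene end with two hydrogens, C6 carries a methyl group, and C4 carries a single hydrogen. As drawn, from left to right, this step is a 1,3-dipolar cycloaddition of a nitrone to an alkyne.

The nitrone is built on a chain of three atoms: C3 is joined to N1 by a double bond, and N1 is joined to O7 by a single bond. N1 bears the formal plus charge and O7 the formal minus charge. The cyclopropyl group is a three-membered carbon ring attached to N1 by a single bond, and no bond inside that ring changes. The alkyne is propyne, a row of three carbons: the methyl carbon, then C6, then the terminal C4, with a triple bond between C6 and C4.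

The two alkyne carbons are different, and the drawing says how they are paired with the ends of the nitrone. Two bonds form in this step. C3-C6 joins the methylene end to the carbon with the methyl group, and O7-C4 joins the oxygen to the carbon with the hydrogen. C3-N1 drops to a single bond. C6-C4 drops from a triple bond to a double bond. No atom leaves and no hydrogen changes place, so every atom of the two starting molecules is found in the product.

What is new in the product is a ring of five atoms, uncharged as drawn, with a double bond between the carbon bearing the methyl group and the carbon bearing the hydrogen. The ring nitrogen N1 keeps its cyclopropyl group and is now neutral.

B3LYP-D3(BJ)/def2-SVP, gas phase, for energies, geometries and harmonic frequencies alike; in this class two molecules meet at the saddle point, and both barriers count from the separated molecules. Added here is the change in zero-point energy, the energy that a molecule's vibrations keep even at absolute zero. A correction of +1.3 kcal/mol leads from 12.1 kcal/mol in electronic energy to 13.4 kcal/mol with zero-point energy. In the 203 reactions counted for this class the median correction is +1.1 kcal/mol, four in five from +0.8 kcal/mol to +1.4 kcal/mol. Among these reactions a correction of +1.1 kcal/mol brought the electronic barrier to the one with zero-point energy, within a margin of 0.3 kcal/mol, in at least four cases in five. Here: 12.1 kcal/mol plus 1.1 kcal/mol makes 13.2 kcal/mol, against 13.4 kcal/mol computed: 0.2 kcal/mol apart, inside the margin.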